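Which bonds have to be made, and which broken, in `C/[N+:2]([CH2-:10])=[CH:4]/[C:6](C)=[O:9].C[C:1]#[C:5]C=O>>C[N:2]1[CH2:10][C:5](C=O)=[C:1](C)[C@H:4]1[C:6](C)=[O:9]`? The step drawn here, read from left to right, is a 1,3-dipolar cycloaddition of an azomethine ylide to an alkyne. Two bonds form, C4-C1 and C10-C5. Start on the left, with the ylide `[CH2-:10]/[N+:2](C)=[CH:4]\[C:6](C)=[O:9]`. Its nitrogen, N2, has a formal positive charge and carries a methyl group, a double bond to the carbon C4 and a single bond to C10, a methylene end with a formal negative charge. What sits on C4? You find one hydrogen and an acetyl group, whose carbonyl carbon is C6 and whose oxygen is O9. The alkyne `C[C:1]#[C:5]C=O` is the other molecule on that side, and its two reacting atoms differ: C1 has a methyl group, C5 a formyl group. On the right stands one neutral molecule, `C[C:6](=[O:9])[C@@H:4]1[C:1](C)=[C:5](C=O)[CH2:10][N:2]1C`, with a five-membered ring. And what is broken? As drawn, no pair of atoms comes apart entirely: C1-C5, a triple bond in the alkyne, drops to a double bond inside the ring, and the carbon-nitrogen double bond of the ylide drops to a single bond. N2 and C10 carry no formal charge in the product, and C4 is drawn there as a stereocentre. The comparison is of electronic energies in the gas phase; reaction energies are differences between the separate, relaxed molecules of the two sides; the geometries come from B3LYP-D3(BJ)/def2-SVP and stay the same at both levels. This step's reaction energy reads -72.2 kcal/mol at B3LYP-D3(BJ)/def2-SVP and -75.1 kcal/mol at ωB97M-V/def2-TZVP: the reaction energy shifts by -2.9 kcal/mol. In this class, with 482 steps counted, the shift has its median at -3.8 kcal/mol; -5.5 kcal/mol to -1.4 kcal/mol holds eight of ten; among those counted, this step lies inside that span. As to a further step of the class, take 3.8 kcal/mol off its reaction energy at B3LYP-D3(BJ)/def2-SVP to estimate the one at ωB97M-V/def2-TZVP, with a margin of 2.4 kcal/mol (how far the span above reaches from its median); the margin tells how well the one level can stand in for the other in this class, not how accurate either is. On this step: -72.2 kcal/mol less 3.8 kcal/mol gives -76.0 kcal/mol; the calculation at ωB97M-V/def2-TZVP has -75.1 kcal/mol; the difference, 0.9 kcal/mol, is inside the margin.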